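The question is how high the barrier of the step `CC[C:7](CCC/[CH:9]=[CH:5]/[CH:1]=[CH2:2])=[CH2:6]>>CC[C@:7]12CCC[C@H:9]1[CH:5]=[CH:1][CH2:2][CH2:6]2` stands, and on what that number depends.

C7 carries an ethyl group, the methylene end C6 and a chain of three methylene groups that runs to C9. C9 bears that chain and belongs to a conjugated run of two double bonds, which ends at the methylene end C2. C5 and C1 carry only hydrogen. Two new bonds form, C2-C6 and C9-C7. C1-C5 rises to a double bond. C2-C1, C5-C9 and C6-C7 each drop to a single bond. The product holds a six-membered ring fused to a five-membered ring.

As drawn, from left to right, this step is an intramolecular Diels-Alder reaction.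

At the saddle point the ring fusion is cis.

The forecaster reasoned that neither partner carried an activating group. The forecaster expected a barrier typical of unactivated partners. The forecaster expected the two substituents at C7 to raise it, since a quaternary carbon is built there. The demands of the short chain should add to that. The same chain should also hold the partners close, and that should spare them distortion. The forecaster reasoned that two pi bonds would become two sigma bonds. The lost conjugation should offset some of that gain, and so should the new quaternary carbon and the fused rings. The step should still release energy.

The setting, unless another is named: electronic energy, ωB97M-V/def2-TZVP//B3LYP-D3(BJ)/def2-SVP, the gas phase, with a barrier measured from the reactant at its lowest located minimum.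

The calculation gives a barrier of 28.8 kcal/mol above the reactant at its lowest located minimum, in electronic energy at ωB97M-V/def2-TZVP//B3LYP-D3(BJ)/def2-SVP in the gas phase. The blind forecast of 28.0 kcal/mol for the barrier in electronic energy above the reactant at its lowest located minimum at ωB97M-V/def2-TZVP//B3LYP-D3(BJ)/def2-SVP in the gas phase lies 0.8 kcal/mol under the calculated value and counts as a hit.

The count can also start elsewhere. Taking the path's own first minimum as the zero, the step has a barrier of 25.4 kcal/mol above the minimum at the reactant end of the path, in electronic energy at ωB97M-V/def2-TZVP//B3LYP-D3(BJ)/def2-SVP in the gas phase.

Now the level of theory: level after level on the same structures (the saddle point and the minima on both sides, from B3LYP-D3(BJ)/def2-SVP), the barrier in electronic energy above the reactant at its lowest located minimum in the gas phase reads 23.8 kcal/mol at B3LYP-D3(BJ)/def2-SVP, 26.6 kcal/mol at B3LYP-D3(BJ)/def2-TZVP, 28.3 kcal/mol at M06-2X/def2-TZVP, 27.2 kcal/mol at ωB97X-D/def2-SVP and 28.8 kcal/mol at ωB97M-V/def2-TZVP. Keeping the functional and changing the basis set, going from B3LYP-D3(BJ)/def2-SVP to B3LYP-D3(BJ)/def2-TZVP//B3LYP-D3(BJ)/def2-SVP, in electronic energy in the gas phase, raises the barrier, counted from the reactant at its lowest located minimum, by 2.8 kcal/mol. Changing the functional as well, going from B3LYP-D3(BJ)/def2-SVP to M06-2X/def2-TZVP//B3LYP-D3(BJ)/def2-SVP, in electronic energy in the gas phase, raises the barrier, counted from the reactant at its lowest located minimum, by 4.5 kcal/mol. Changing the functional alone, going from B3LYP-D3(BJ)/def2-SVP to ωB97X-D/def2-SVP//B3LYP-D3(BJ)/def2-SVP, in electronic energy in the gas phase, raises the barrier, counted from the reactant at its lowest located minimum, by 3.4 kcal/mol.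

Last comes the medium. At B3LYP-D3(BJ)/def2-SVP, in electronic energy, a conductor-like polarizable continuum model of acetonitrile in place of the gas phase moves the barrier, counted from the reactant at its lowest located minimum, by 0.8 kcal/mol: the two values count as about the same. Next, at B3LYP-D3(BJ)/def2-SVP, in electronic energy, the SMD (solvation model based on density) continuum model of acetonitrile in place of the gas phase moves the barrier, counted from the reactant at its lowest located minimum, by 0.6 kcal/mol: the two values count as about the same. Changing the solvent, at B3LYP-D3(BJ)/def2-SVP, in electronic energy, a conductor-like polarizable continuum model of toluene in place of the gas phase moves the barrier, counted from the reactant at its lowest located minimum, by 0.5 kcal/mol: the two values count as about the same. Then, at B3LYP-D3(BJ)/def2-SVP, in electronic energy, the SMD (solvation model based on density) continuum model of toluene in place of the gas phase moves the barrier, counted from the reactant at its lowest located minimum, by 0.5 kcal/mol: the two values count as about the same.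

The step leads to its product. It has a reaction energy of -36.8 kcal/mol between the reactant and the product, each at its lowest located minimum, in electronic energy at ωB97M-V/def2-TZVP//B3LYP-D3(BJ)/def2-SVP in the gas phase. The blind forecast of -36.0 kcal/mol for the reaction energy in electronic energy between the reactant and the product, each at its lowest located minimum at ωB97M-V/def2-TZVP//B3LYP-D3(BJ)/def2-SVP in the gas phase lies 0.8 kcal/mol over the calculated value and counts as a hit. The path has a reaction energy of -40.2 kcal/mol between the minima at the two ends of the path, in electronic energy at ωB97M-V/def2-TZVP//B3LYP-D3(BJ)/def2-SVP in the gas phase. The same path shows a reaction energy of -36.6 kcal/mol between the minima at the two ends of the path, in electronic energy at B3LYP-D3(BJ)/def2-SVP in the gas phase.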